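The bonds that have to be broken in `CC(C)[n:1]1[n:4][n:9][c:5](-c2ccccc2)[n:3]1>>CC(C)[N-:1][N+:3]#[C:5]c1ccccc1.[N:4]#[N:9]` are C5-N9 and N1-N4, and no bond is made between atoms that were apart in the reactant as drawn. What the step builds is bond order, at C5-N3 and at N4-N9, each of which is a triple bond on the product side.

The reactant `CC(C)[n:1]1[n:4][n:9][c:5](-c2ccccc2)[n:3]1` is a tetrazole: a five-membered ring of four nitrogen atoms and one carbon atom, with an isopropyl group on one nitrogen and a phenyl group on the carbon. Reading round the ring from the substituted nitrogen gives N1, N4, N9, C5 and N3. N1 carries the isopropyl group and C5 carries the phenyl group. N4 and N9 are neighbours, so cutting C5-N9 and N1-N4 takes out exactly this pair, and the pair leaves as dinitrogen, `N#N`. The remaining atoms form an open chain running from N1 through N3 to C5, with both substituents still in place. That fragment, `CC(C)[N-:1][N+:3]#[C:5]c1ccccc1`, is a nitrile imine. As drawn, it has a formal negative charge on N1 and a formal positive charge on N3, while C5 has N3 and the phenyl group as its two neighbours. The reactant as drawn bears no formal charge, and the nitrile imine is neutral overall. One molecule therefore gives two, and both of the broken bonds are ring bonds, so the ring is dismantled in a single drawn step. How high is the saddle point that has to be crossed for this?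

No structure was relaxed in a solvent: each number there rests on single points at the gas-phase geometries and is set against the gas phase; energies are electronic, at B3LYP-D3(BJ)/def2-SVP, the barrier counted from the minimum at the reactant end of the path; 0.5 kcal/mol or less counts as about the same. For this step the calculation gives a barrier of 44.6 kcal/mol in the gas phase. In acetonitrile the conductor-like model raises the barrier by 2.7 kcal/mol and SMD raises it by 3.8 kcal/mol. In toluene the conductor-like model raises the barrier by 1.5 kcal/mol and SMD raises it by 2.4 kcal/mol. Of the two solvents in the conductor-like model, acetonitrile gives the higher barrier, by 1.2 kcal/mol. Charges are IAO charges. The labelled atoms are the ring atoms of the reactant as drawn, N1, N3, N4, N9 and C5; at them C5-N9 and N1-N4 break, and C5-N3 and N4-N9 become triple bonds as drawn. The labelled atoms bear 0.48 e less charge, whatever its sign, at the transition state than at the reactant end of the path. Take 100 steps computed alike whose labelled atoms bear over 0.10 e less charge, signs aside, at the transition state: acetonitrile in the conductor-like model lowers the barrier in 31 of them, leaves it about the same in 35 and raises it in 34; this step is among the 34 with the higher barrier; in SMD acetonitrile raises this step's barrier.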